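Start at the reactant end of the path, where all bonds still stand as drawn in the one bicyclic molecule on the left: `C[Si](C)(C)O[C:2]1=[C:8](C#N)[C@@H:3]2O[C@H:1]1[CH:4]=[CH:6]2>>C[Si](C)(C)O[C:2]#[C:8]C#N.o1[cH:3][cH:6][cH:4][cH:1]1`. As drawn, from left to right, this step is a retro-Diels-Alder loss of an alkyne from a 7-oxanorbornadiene to a furan. Read the left side atom by atom. The molecule has two bridgehead carbons, C1 and C3, and three bridges run between them. One bridge is a single oxygen atom. A second bridge is the pair C4 and C6, joined by a double bond, each bearing one hydrogen. The third bridge is the pair C2 and C8, also joined by a double bond. C1 is bonded to C2 and C4, and C3 is bonded to C8 and C6. Each bridgehead also carries the bridging oxygen and one hydrogen.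

The substituents stand on the third bridge alone, and neither of its carbons bears a hydrogen. C2 carries a trimethylsilyloxy group, attached through its oxygen. C8 carries a cyano group, attached through the cyano carbon. The two ends of this bridge therefore differ as drawn, whereas the two ends of the second bridge each bear the same single hydrogen.

Which bonds have to change to reach the right side? Two bonds break: C3-C8 and C1-C2. The bond C3-C8 joins a bridgehead to the carbon bearing the cyano group. The bond C1-C2 joins the other bridgehead to the carbon bearing the trimethylsilyloxy group. Both lie on the same bridge, and that bridge leaves as one molecule, the alkyne on the right, with the trimethylsilyloxy group at one end of its new triple bond and the cyano group at the other. In that molecule C2-C8 rises to a triple bond.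

What remains is a five-membered ring made of the oxygen, C1, C4, C6 and C3: the furan. Written with alternating bonds, it has C3-C6 rising to a double bond, C4-C1 rising to a double bond, and C6-C4 dropping to a single bond. The oxygen keeps its bonds to C1 and C3, and each of those carbons keeps its hydrogen. No hydrogen moves anywhere in this step. One molecule goes in on the left and two come out on the right.

A bond's progress is the share made of its change in Wiberg bond order from end to end of the path; the energies, electronic, in the gas phase, at B3LYP-D3(BJ)/def2-SVP, count from the minimum at the reactant end of the path. 37.0 kcal/mol up to the saddle point, +12.4 kcal/mol from end to end of the path. The saddle point has C3-C8 at 2.54 Å (bond order 0.21) and C1-C2 at 1.91 Å (bond order 0.48). On the mean the two breaking bonds have come 63% of their way at the saddle point; the 181 steps of its class computed alike show a median of 60%, eight of ten between 59% and 63%: this step lies at the upper edge of that span, within a point of its end. Cut in two at their median reaction energy, +11.1 kcal/mol, these steps stand so: the less uphill half has its saddle points at a median of 60%, the other half at 61%: within a point of each other: in this class the two halves do not part; this step is of the more uphill half. Taken class by class, 116 classes computed alike: the classes' saddle points lie at a median of 27% in the third with the most downhill median reaction energies (-107.7 kcal/mol to -31.9 kcal/mol), 40% in the middle third, 51% in the third at the uphill end (-6.0 kcal/mol to +37.8 kcal/mol); this step's class, at +11.1 kcal/mol, belongs to the last third; for related steps textbooks know this direction, the more downhill the earlier the saddle point, as the Hammond postulate. A next step of this step's class has 3 points to allow for around the class's median: eight of ten or more of its steps keep within that. On the same geometries the more reliable ωB97M-V/def2-TZVP gives this step a barrier of 45.0 kcal/mol and a reaction energy of +18.5 kcal/mol. At ωB97M-V/def2-TZVP the median reaction energy for this step's class would be about +14 kcal/mol in place of +11.1 kcal/mol.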